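Begin with me at the reactant end of the path, before any bond has started to change: `C/[N+:9]([CH2-:1])=[CH:6]\C#N.FC(F)(F)[CH:2]=[CH2:7]>>C[N:9]1[CH2:1][C@@H:2](C(F)(F)F)[CH2:7][C@@H:6]1C#N`. The step drawn here, read from left to right, is a 1,3-dipolar cycloaddition of an azomethine ylide to an alkene.

What do you have in front of you? Two separate molecules. Take the ylide, and read it as a chain of three atoms: C1, N9 and C6. C1 is a methylene end, with two hydrogens and the formal negative charge. N9 holds the formal positive charge and a methyl group, and it has a single bond to C1 and a double bond to C6. C6 has one hydrogen and bears the cyano group. So you can tell the two ends of the chain apart at once: one bears hydrogens alone, the other bears a cyano group.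

Now the alkene. Its double bond is C7-C2. C7 is a terminal methylene with two hydrogens. C2 has one hydrogen and bears the trifluoromethyl group. Here too, then, you have one bare end and one end with a group on it.

Which atoms meet? Read that off the product. C6 is bonded to C7 there, and C1 is bonded to C2. So C6-C7 forms and C1-C2 forms, two new bonds in the same step, and C7-C2 drops to a single bond. Look at the pairing: the ylide end with the cyano group goes to the bare end of the alkene, and the bare end of the ylide goes to the alkene carbon with the trifluoromethyl group.

And the nitrogen? In the product N9 has three single bonds, to its methyl group, to C1 and to C6, and neither formal charge remains. Walk round the product and you pass N9, C1, C2, C7 and C6, then come back to N9. The product is a saturated ring of five atoms, one of them nitrogen. Where do the groups end up? The cyano group stays on C6 and the trifluoromethyl group stays on C2, with the methylene C7 between those two carbons. Both C2 and C6 are drawn with a defined configuration. The saddle point on this path has the exo shape.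

Energies are electronic, at B3LYP-D3(BJ)/def2-SVP in the gas phase, counted from the complex of the two partners; how far a bond has come means the share made of its change in Wiberg bond order between the path's two ends. The barrier comes to 1.6 kcal/mol, the reaction energy to -49.7 kcal/mol. The saddle point in numbers: C6-C7 2.43 Å (bond order 0.25) and C1-C2 2.47 Å (bond order 0.23). The 258 steps of its class, computed alike, have a median of 27% for how far the two forming bonds have come at the saddle point, and eight of ten lie between 20% and 30%; here it is 21% on the mean: this step lies at the lower edge of that span, within a point of its end. Cut in two at their median reaction energy, -43.0 kcal/mol, these steps stand so: the more downhill half has its saddle points at a median of 26%, the other half at 27%: within a point of each other: in this class the two halves do not part; this step is of the more downhill half. Three classes computed alike, in the order of their median reaction energies, each with that median and with the median of how far the bonds have come at its saddle points: this step's class, 258 steps: -43.0 kcal/mol, 27%; a 1,3-dipolar cycloaddition of an azide to an alkene, 434 steps: -21.0 kcal/mol, 35%; a Chugaev elimination, 42 steps: +2.6 kcal/mol, 45%. Within 7 points of the median of this step's class: there lie eight of ten or more of its steps, and so much a next step of the class has to allow for. For steps of this kind the more reliable ωB97M-V/def2-TZVP puts the reaction energy about 9 kcal/mol lower than B3LYP-D3(BJ)/def2-SVP does, which would make it about -59 kcal/mol for this step. At ωB97M-V/def2-TZVP the median reaction energy for this step's class would be about -52 kcal/mol in place of -43.0 kcal/mol.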